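`Br[C:8]([CH:5]=[CH2:2])=[CH2:1].C[CH:7]=[O:3]`

Six atoms carry every change of bonding in this step: C1, C8, C5 and C2 of the bromodiene `C=CC(=C)Br`, and C7 and O3 of the aldehyde `CC=O`. At the saddle point these reacting atoms form a ring of six atoms, and the approach is exo. The labelled equation is `Br[C:8]([CH:5]=[CH2:2])=[CH2:1].C[CH:7]=[O:3]>>C[C@H:7]1[CH2:2][CH:5]=[C:8](Br)[CH2:1][O:3]1`. Reading it from left to right, the methylene end C2 meets the carbonyl carbon, and C2-C7 forms. The other methylene end meets the carbonyl oxygen, and C1-O3 forms. Inside the diene, C2-C5 drops to a single bond, C8-C1 drops to a single bond, and C5-C8 rises to a double bond. In the aldehyde, C7-O3 drops to a single bond. The bromine stays on C8 and the methyl group stays on C7. The product `C[C@H]1CC=C(Br)CO1` holds one oxygen in its ring and keeps one double bond, which bears the bromine.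

The saddle point and the minima on both sides were optimised at B3LYP-D3(BJ)/def2-SVP in the gas phase; the other levels are single points on those geometries. How high is the barrier at the level of the geometries, and what do the other levels give for it? For what comes next, energies are given in electronic energy at B3LYP-D3(BJ)/def2-SVP in the gas phase, unless something else is named, and a barrier is counted from the separated molecules. The calculation gives a barrier of 23.5 kcal/mol in electronic energy above the separated molecules at B3LYP-D3(BJ)/def2-SVP in the gas phase. For the whole step it finds a reaction energy in electronic energy between the separate, relaxed molecules of the two sides at B3LYP-D3(BJ)/def2-SVP in the gas phase that comes to -27.8 kcal/mol.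

What does the dispersion term contribute to this number? With the term left out, the computed values are a barrier of 29.8 kcal/mol in electronic energy above the separated molecules at B3LYP/def2-SVP//B3LYP-D3(BJ)/def2-SVP in the gas phase and a reaction energy in electronic energy between the separate, relaxed molecules of the two sides at B3LYP/def2-SVP//B3LYP-D3(BJ)/def2-SVP in the gas phase that comes to -22.8 kcal/mol. Stated as a difference, at B3LYP-D3(BJ)/def2-SVP, in electronic energy, the D3(BJ) dispersion term lowers the barrier, counted from the separated molecules, by 6.3 kcal/mol.

The remaining level yields a barrier of 27.0 kcal/mol in electronic energy above the separated molecules at ωB97X-D/def2-SVP//B3LYP-D3(BJ)/def2-SVP in the gas phase. Beside it stands a reaction energy in electronic energy between the separate, relaxed molecules of the two sides at ωB97X-D/def2-SVP//B3LYP-D3(BJ)/def2-SVP in the gas phase that comes to -33.4 kcal/mol. For the barrier, in electronic energy in the gas phase, the change from B3LYP-D3(BJ)/def2-SVP to ωB97X-D/def2-SVP//B3LYP-D3(BJ)/def2-SVP raises the barrier, counted from the separated molecules, by 3.5 kcal/mol.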